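How does the step `c1ccc([C:1]#[N+:5][S-:9])cc1.C[C:4](c1ccoc1)=[CH2:8]>>C[C@:4]1(c2ccoc2)[S:9][N:5]=[C:1](c2ccccc2)[CH2:8]1` run, bond by bond, and how high is its barrier?

C1 carries a phenyl ring and is triple-bonded to N5, which bears a formal positive charge; N5 is in turn bonded to S9, which bears a formal negative charge. C4 carries a methyl group and a furan ring and is double-bonded to C8, a methylene end with only its two hydrogens. As drawn, from left to right, this step is a 1,3-dipolar cycloaddition of a nitrile sulfide to an alkene. Partner A is `[S-:9][N+:5]#[C:1]c1ccccc1`, which bears C1, N5 and S9, and partner B is `[CH2:8]=[C:4](C)c1ccoc1`, which bears C4 and C8.

The drawing pairs C1 with C8 and S9 with C4. C1-C8 forms, and S9-C4 forms. C1-N5 drops to a double bond, and C8-C4 drops to a single bond. The phenyl ring stays on C1, while the methyl group and the furan ring stay on C4. The product is a five-membered ring of three carbons, one nitrogen and one sulfur, and the formal charges of the starting chain are gone.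

Several questions are open. How long are the new bonds at the transition state? How far has each come there? What does it cost to bring each partner into shape?

The optimised saddle point shows lengths of 2.20 Å for C1-C8 and 2.94 Å for S9-C4 at the transition state. The ring then has C1-C8 at 1.52 Å at the product end of the path and S9-C4 at 1.90 Å.

Charges are IAO charges and bond orders are Wiberg bond orders in the IAO basis, at B3LYP-D3(BJ)/def2-SVP. C1-C8 has made 31% of its change in bond order at the transition state, and S9-C4 has made 20% of its change in bond order. In terms of bond order, the bond order of S9-C4 at the transition state, 0.18, is smaller than that of C1-C8, 0.30. The old multiple bonds show a bond order of 2.10 for C1-N5 at the transition state and a bond order of 1.57 for C8-C4.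

Where between reactant and product does the saddle point lie? On average the two forming bonds stand at 25% of their change in bond order, and this is an early transition state. In the calculation, the path runs in one stage.

Now the height of the barrier. Energies are given in free energy (harmonic, 1 atm) at M06-2X/def2-TZVP//B3LYP-D3(BJ)/def2-SVP in the gas phase and a barrier is counted from the separated molecules, unless something else is named. The calculation gives a barrier that comes to 25.0 kcal/mol above the separated molecules, in free energy (harmonic, 1 atm) at M06-2X/def2-TZVP//B3LYP-D3(BJ)/def2-SVP in the gas phase.

What does the bending of the partners cost? Computed for the saddle point, the 13.7 kcal/mol of electronic energy to distort partner A, the 5.6 kcal/mol of electronic energy to distort partner B and the electronic interaction energy of -14.2 kcal/mol between them add up to the barrier of 5.1 kcal/mol in electronic energy above the separated molecules at B3LYP-D3(BJ)/def2-SVP in the gas phase.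

Which pairing of frontier orbitals is the closer one? The gap from the HOMO of partner A to the LUMO of partner B at B3LYP-D3(BJ)/def2-SVP, 5.2 eV, is larger than the gap from the HOMO of partner B to the LUMO of partner A at B3LYP-D3(BJ)/def2-SVP, 4.1 eV.

Where does the step end? The products come out at a reaction energy of -25.3 kcal/mol between the separate, relaxed molecules of the two sides, in free energy (harmonic, 1 atm) at M06-2X/def2-TZVP//B3LYP-D3(BJ)/def2-SVP in the gas phase.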